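Two bonds have to be made in `[CH:6]#[N+:2][CH2-:1].C1CC1[N:7]=[CH2:3]>>C1CC1[N:7]1[CH2:1][N:2]=[CH:6][CH2:3]1`: C6-C3 and C1-N7. As drawn, from left to right, this step is a 1,3-dipolar cycloaddition of a nitrile ylide to an imine. In the ylide `[CH:6]#[N+:2][CH2-:1]`, C6 is a carbon with one hydrogen, triple-bonded to the positively charged N2, and C1 is a methylene carbon with a formal negative charge on the other side of N2. In the imine `[CH2:3]=[N:7]C1CC1`, C3 is a methylene end, double-bonded to N7, and N7 carries a cyclopropyl group. No bond has to be broken outright: C3-N7 drops to a single bond, and the triple bond at C6 ends as a double bond to N2. The product `[CH:6]1=[N:2][CH2:1][N:7](C2CC2)[CH2:3]1` is a five-membered ring running N7, C1, N2, C6, C3, with both formal charges gone. The structures are the gas-phase ones throughout, and a solvent model is laid on them in single-point calculations; barriers are heights above the separated molecules; every barrier here is an electronic energy at B3LYP-D3(BJ)/def2-SVP. For this step a barrier of 6.4 kcal/mol in the gas phase stands beside one of 7.3 kcal/mol in a conductor-like polarizable continuum model of toluene; the shift with the change of medium is +0.9 kcal/mol. In the class as counted, 31 steps, the same change of medium shifts the barrier by +0.9 kcal/mol in the median, and by +0.4 kcal/mol to +1.6 kcal/mol in eight of ten; this step belongs to those counted and lies within that span. When a further step of the class is taken up, add 0.9 kcal/mol to the value in the gas phase, and the result estimates that step's barrier in the conductor-like model of toluene; the margin that goes with the estimate is 0.7 kcal/mol, the span's greatest distance from the median; the margin tells how well the one medium's barrier can stand in for the other's, nothing on the continuum model's accuracy; with 0.7 kcal/mol of margin on 0.9 kcal/mol, eight cases of ten share the sign of the shift, while its size runs from +0.4 kcal/mol to +1.6 kcal/mol: which way is settled, how far is not. Put to this step, the rule gives 6.4 kcal/mol plus 0.9 kcal/mol, or 7.3 kcal/mol: to the tenth the barrier computed in the conductor-like model of toluene; the barrier in the gas phase, left as it is, lies 0.9 kcal/mol from the value computed in the conductor-like model of toluene.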